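The chloro member as drawn: `Cl[C:6]#[N+:7][N-:4]c1ccccc1.C[C:3]#[C:5]c1ccoc1>>C[c:3]1[n:4](-c2ccccc2)[n:7][c:6](Cl)[c:5]1-c1ccoc1`. The hydrogen member as drawn: `c1ccc([N-:4][N+:7]#[CH:6])cc1.C[C:3]#[C:5]c1ccoc1>>C[c:3]1[n:4](-c2ccccc2)[n:7][cH:6][c:5]1-c1ccoc1`. Each of the two reactions drawn here, read from left to right, is a 1,3-dipolar cycloaddition of a nitrile imine to an alkyne.

One swap between the two drawings: C6 of the nitrile imine carries a chlorine atom in the chloro member and a hydrogen atom in the hydrogen member. Nothing else differs. Note for later: this group stands directly on a reacting atom, an atom that gains a bond in both members.

The nitrile imine is a three-atom chain, C6, N7, N4. C6 and N7 are joined by a triple bond as drawn, N7 has a formal positive charge, N4 has a formal negative charge, and N4 also carries a phenyl ring. The partner is the same alkyne in both members. Its triple bond runs between C3, which bears a methyl group, and C5, which bears a furan ring, attached through a ring carbon that is not bonded to the oxygen.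

Two bonds form: C6-C5 and N4-C3. No bond breaks. These two new bonds close a ring of five atoms: C3, N4, N7, C6, C5. Each product is a neutral pyrazole. In it, N4 keeps the phenyl ring, C3 the methyl group, C5 the furan ring and C6 its chlorine or hydrogen atom, while N7 carries no substituent.

One set of geometries, from B3LYP-D3(BJ)/def2-SVP, serves both kinds of energy, and the harmonic frequencies come from there too; either member's barrier starts from the separated molecules; every barrier below is computed at B3LYP-D3(BJ)/def2-SVP in the gas phase; gaps of 1.0 kcal/mol or less are left uncalled; the free energies are for 298.15 K, each molecule taken as an ideal gas at 1 atm; at the saddle point the two molecules move as one: of two molecules' translation and rotation only one molecule's is left, and the free energy counts that loss where the electronic energy does not.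

In electronic energy the barrier is 2.6 kcal/mol for the chloro member and 7.4 kcal/mol for the hydrogen member, a gap of 4.8 kcal/mol with the chloro member as the lower.

The chloro member's barrier stands at 16.3 kcal/mol and the hydrogen member's at 21.2 kcal/mol in free energy; the chloro member's is the lower by 4.9 kcal/mol.

The barriers move by +13.7 kcal/mol for the chloro member and by +13.8 kcal/mol for the hydrogen member between electronic energy and free energy; the gap between the two, counted as the hydrogen member's barrier less the chloro member's, changes from +4.8 kcal/mol to +4.9 kcal/mol, by 0.1 kcal/mol.

Over 35 counted pairs, made of 56 reactions of this class, the median size of a barrier's move is 12.4 kcal/mol, that of a gap's move 0.4 kcal/mol; 0.8 kcal/mol or less holds for eight of ten gaps; the order that is called in electronic energy, in 20 pairs, stands in free energy in 14, is turned round in none and is too close to call in 6; the count holds this pair too.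

When a further pair of the class is taken up, the gap in electronic energy carries over to free energy as it is, within 0.8 kcal/mol in eight cases of ten; a barrier by itself moves by 12.4 kcal/mol in the median, at least twice as far as a gap (0.4 kcal/mol); the 0.8 kcal/mol comes from the spread of the gaps' moves and holds nothing of the error of the harmonic treatment.

With 0.1 kcal/mol, the move of this pair's gap lies within the 0.8 kcal/mol that eight of ten keep; the order of the two holds, with the chloro member the lower in electronic energy as in free energy.

How often such an estimate holds was counted on some computed cases of the class; for further cases it may hold less often.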